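The dipole `[CH2:4]=[NH+:8][CH2-:3]` has only hydrogens on its two end carbons, C3 and C4, and a single hydrogen on its middle atom N8, which bears the formal positive charge; C3 bears the formal negative charge, and C4 is drawn double-bonded to N8. The alkene `CCC[C:9](C)=[CH2:7]` has two hydrogens on its end carbon C7, while its other carbon C9 carries two alkyl groups, a methyl group and a propyl chain, and no hydrogen. The alkene holds no heteroatom and no second double bond. Drawn as one reaction, the two molecules combine as `[CH2:4]=[NH+:8][CH2-:3].CCC[C:9](C)=[CH2:7]>>CCC[C@:9]1(C)[CH2:3][NH:8][CH2:4][CH2:7]1`. Two bonds form: C4-C7 is a new bond linking the methylene end C7 to C4, and C3-C9 is a new bond linking the substituted carbon C9 to C3. C4-N8 drops to a single bond, and C7-C9 drops to a single bond. The formal charges on N8 and C3 are gone in the product, which is drawn neutral, with one hydrogen left on N8. The product is a saturated ring of five atoms, with N8 lying between C3 and C4 and with C7 and C9 closing the ring. C3 and C4 each keep two hydrogens, and C7 keeps its two as well. No bond of the propyl chain or the methyl group forms or breaks, and C9 becomes a stereocentre.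

Here the fork appears. The same bonds form on both paths, and the paths go by two names, endo and exo. The endo path leads to `CCC[C@@:9]1(C)[CH2:7][CH2:4][NH:8][CH2:3]1` and the exo path to `CCC[C@:9]1(C)[CH2:7][CH2:4][NH:8][CH2:3]1`, two structures that are mirror images; the hand drawn is arbitrary, as each path gives both enantiomers. On each path the reacting atoms form a ring of five atoms at the transition state. How high is the barrier on each path?

The forecaster reasoned that the two paths would differ only through the alkyl groups on C9. It thought that neither group would bring a pi system to the approach. It reasoned that a propyl chain should be only slightly larger than a methyl group at the point of contact because its further carbons could rotate away. The parent dipole was thought to be very small. The forecaster judged that the two barriers would come out about the same.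

Here the level is ωB97M-V/def2-TZVP//B3LYP-D3(BJ)/def2-SVP in the gas phase, energies are told in electronic energy and a barrier is measured from the separated molecules, save where something else is named. The blind forecast that the two barriers would come out about the same holds: the barrier in electronic energy above the separated molecules at ωB97M-V/def2-TZVP//B3LYP-D3(BJ)/def2-SVP in the gas phase on the exo path, 3.1 kcal/mol, and that on the endo path, 3.1 kcal/mol, are about the same.

The structures at the two saddle points come next, and a new bond's progress there needs a measure: the bond orders are of Wiberg's kind, in the IAO basis, at B3LYP-D3(BJ)/def2-SVP. For the endo path, C4-C7 at the endo transition state, 2.49 Å, and C3-C9, 2.47 Å, are about the same. In terms of bond order, C4-C7 and C3-C9 are about equally far along at the endo transition state. Turning to the exo path, C4-C7 at the exo transition state, 2.49 Å, and C3-C9, 2.48 Å, are about the same. Judged by the change in bond order, C4-C7 and C3-C9 are about equally far along at the exo transition state. Where does each saddle point lie on its path? The calculation answers that the transition state is early in both paths. Set side by side, the two paths are about the same in the C4-C7 distance, the C3-C9 distance, the share of its change in bond order that C4-C7 has made and the share of its change in bond order that C3-C9 has made, all at the transition state.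

The gap between the two barriers comes next: the barrier in electronic energy above the separated molecules at ωB97M-V/def2-TZVP//B3LYP-D3(BJ)/def2-SVP in the gas phase of the endo path and that of the exo path lie 0.0 kcal/mol apart, which counts as about the same. For the question put at the fork, the exo path and the endo path lie too close to name a winner. Beyond the saddle points, the closing of the ring has an energy of its own: the reaction energy in electronic energy between the separate, relaxed molecules of the two sides at ωB97M-V/def2-TZVP//B3LYP-D3(BJ)/def2-SVP in the gas phase on the exo path, -70.6 kcal/mol, and that on the endo path, -70.5 kcal/mol, are about the same. The small gap between them can only come from the conformers computed. A final comparison takes the barriers at the level of the geometries: the barrier in electronic energy above the separated molecules at B3LYP-D3(BJ)/def2-SVP in the gas phase on the exo path, 0.8 kcal/mol, and that on the endo path, 0.8 kcal/mol, are about the same.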